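Take this reaction and read it with me from left to right: `c1cc(F)c(CNc2c3ncn([C@@H:6]4[C@@H]5[C@@H](C5)[C@@H](O)[C@H:1]4[O:4][C:8](C)=[O:5])c3nc(n2)Cl)cc1>>[C:8](=[O:4])([OH:5])C.[C@H]1([C@H]2[C@H](C2)[C:6](n2cnc3c(nc(nc23)Cl)NCc2c(F)cccc2)=[CH:1]1)O`.

The forecaster's first thought on seeing these structures was that O5 would take H6 from C6 in one cyclic transition state, and that O4-C1 would break in the same step. As drawn, the step is a loss of acetic acid from an acetate.

What can you read off the drawing yourself? C1 carries the acetate through O4, and C6 next to it carries H6 and a purine nitrogen. In the product, C1 and C6 share a double bond in the five-membered ring, and the cyclopropane ring remains; in the acetic acid, C8-O4 has become a double bond and C8-O5 a single bond.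

How high should the barrier be? The forecaster reasoned that cleavage of the carbon-oxygen bond would be further advanced than the hydrogen transfer. It pictured a polar structure with positive charge on C1 and acetate-like charge on the oxygens. It argued that such a separation of charge would be costly in the gas phase.

What would the substituents do? The forecaster thought that the neighbouring hydroxyl-bearing carbon would disfavour positive charge at C1. Its hydroxyl group might offer a weak contact to the departing acetate. The purine nitrogen on C6 should make H6 more acidic. The bicyclic ring should help the alignment of the reacting groups, but the new double bond should cost something in that ring. The forecaster judged that these effects would largely offset one another.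

And the geometry? The forecaster expected O4-C1 to be strongly stretched at the saddle point. It expected the proton to sit about equally between C6 and O5 or slightly nearer O5, on account of the acidified C6 position and the basic carbonyl oxygen.

Now to the calculation. Gas-phase electronic energy is meant, counted from the path's first minimum. OrbMol v2 (a neural network potential) gave both geometries and energies. The potential was trained to match ωB97M-V with def2-TZVPD. A small network taught on like steps at the potential's target DFT level adjusted the electronic energies and left the geometries unchanged.

Begin with the balance of the step, which carries a reaction energy that comes to 3.8 kcal/mol, between the path's two minima, where the products stay together as one complex. What is the barrier? The calculation yields a 51.3 kcal/mol barrier. The blind forecast of 48.0 kcal/mol for the barrier ended up 3.3 kcal/mol too low. The barrier is that of one starting conformer.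

Turn now to the bonds. Bond orders are Wiberg's, by GFN2-xTB. Around the hydrogen and C1, the transition state has O5-H6 with a bond order of 0.43 at the saddle, O4-C1 with a bond order of 0.40 and C6-H6 with a bond order of 0.39. At the acetate carbon you see C8-O5 with a bond order of 1.40 and C8-O4 with a bond order of 1.42. In the ring there is C1-C6 with a bond order of 1.30.

What about the distances? In the reactant you find O4-C1 of length 1.43 Å at the reactant end of the path and C6-H6 measuring 1.09 Å at the reactant end of the path. The transition state shows O4-C1 of length 1.91 Å. The guess of 2.20 Å for O4-C1 came out 0.29 Å too long.

Now the hydrogen. On its carbon side the optimised transition state has C6-H6 of length 1.37 Å in the transition state. The acetic acid of the product has an O5-H6 length of 0.97 Å at the end of the path. On the oxygen side the transition state has O5-H6 of length 1.23 Å in the transition structure. The guess of 1.25 Å for O5-H6 proved 0.02 Å too long. The electronic energies hold no zero-point energy, and a hydrogen moves in this step. Not drawn is a hydrogen bond at all three points, from a hydroxyl hydrogen to O4.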